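Notes to self on what "the barrier" means for one saddle point. Start from the drawing, `C1CCC(/[CH:3]=[CH:5]/[O:9][CH2:2][CH:1]=[CH2:4])C1`. An ether oxygen, O9, links an allyl group (C2, C1, C4) to a vinyl group (C5, C3). C3 carries a cyclopentyl ring, C5 carries only hydrogen besides O9 and C3, and C4 is an unsubstituted methylene end. In the product `C1CCC([C@@H:3]([CH2:4][CH:1]=[CH2:2])[CH:5]=[O:9])C1` the bond C3-C4 forms and O9-C2 breaks. C5-O9 rises to a double bond and C2-C1 rises to a double bond. C3-C5 drops to a single bond and C1-C4 drops to a single bond. The reacting atoms form a ring of six atoms at the transition state, and its shape is a boat.

Now what one would say without numbers. The forecaster reasoned that the step should run through the cyclic array with no intermediate. It reasoned that a boat would cost extra over a chair, and that the alkyl group on C3 would add slightly to the climb. The forecaster thought that trading a carbon-carbon double bond for a carbonyl group should make the step strongly downhill. It expected the oxygen next to the reactant alkene to trim that release, and it expected the branched carbon at C3 to favour the product.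

Convention before any energy: unless something else is named, an energy here is an electronic energy at ωB97M-V/def2-TZVP on geometries from B3LYP-D3(BJ)/def2-SVP in the gas phase, and a barrier is counted from the reactant at its lowest located minimum. For this boat saddle point the calculation finds a barrier in electronic energy above the reactant at its lowest located minimum at ωB97M-V/def2-TZVP//B3LYP-D3(BJ)/def2-SVP in the gas phase that comes to 37.3 kcal/mol. On the height of the climb: the blind forecast of 33.0 kcal/mol for the barrier in electronic energy above the reactant at its lowest located minimum at ωB97M-V/def2-TZVP//B3LYP-D3(BJ)/def2-SVP in the gas phase lies 4.3 kcal/mol under the calculated value. The blind forecast of -17.0 kcal/mol for the reaction energy in electronic energy between the separate, relaxed molecules of the two sides at ωB97M-V/def2-TZVP//B3LYP-D3(BJ)/def2-SVP in the gas phase lies 0.6 kcal/mol over the calculated value and counts as a hit.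

Now the kinds of energy. With zero-point energy, going from electronic energy to electronic energy with zero-point energy at B3LYP-D3(BJ)/def2-SVP in the gas phase lowers the barrier, counted from the reactant at its lowest located minimum, by 1.5 kcal/mol. The enthalpy of activation is the difference in enthalpy between saddle point and reactant, meaning electronic energy plus zero-point and thermal terms. For that quantity, going from electronic energy to enthalpy at B3LYP-D3(BJ)/def2-SVP in the gas phase lowers the barrier, counted from the reactant at its lowest located minimum, by 2.0 kcal/mol. The enthalpy version of the same saddle point is a barrier in enthalpy above the reactant at its lowest located minimum at ωB97M-V/def2-TZVP//B3LYP-D3(BJ)/def2-SVP in the gas phase that comes to 35.3 kcal/mol. For the harmonic free energy, going from electronic energy to free energy (harmonic, 1 atm) at B3LYP-D3(BJ)/def2-SVP in the gas phase moves the barrier, counted from the reactant at its lowest located minimum, by 0.4 kcal/mol, which counts as about the same. Treating the low modes after Grimme leaves a barrier in free energy (low modes after Grimme, 1 atm) above the reactant at its lowest located minimum at ωB97M-V/def2-TZVP//B3LYP-D3(BJ)/def2-SVP in the gas phase that comes to 36.9 kcal/mol. At the other standard state, the harmonic number to quote is a barrier in free energy (harmonic, 1 M) above the reactant at its lowest located minimum at ωB97M-V/def2-TZVP//B3LYP-D3(BJ)/def2-SVP in the gas phase that comes to 37.8 kcal/mol.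

What remains is the starting point of the count. There is a second zero to keep apart in my head. For it the computed value is a barrier in electronic energy above the minimum at the reactant end of the path at ωB97M-V/def2-TZVP//B3LYP-D3(BJ)/def2-SVP in the gas phase that comes to 36.8 kcal/mol.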